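A: Four bonds change in `c1ccc([C@@H:1]2[N:2]=[CH:5][CH2:3]2)nc1>>c1ccc(/[CH:1]=[N:2]\[CH:5]=[CH2:3])nc1`. C3-C1 breaks, C3-C5 rises to a double bond, N2-C1 rises to a double bond, and C5-N2 drops to a single bond.

B: And what does the ring carry?

A: The four-membered ring of the reactant holds C1, N2, C5 and C3, and C1 carries a pyridine ring, bonded through the carbon next to the ring nitrogen. No bond of that pyridine ring stands among the four.

B: What class does that make it?

A: As drawn, from left to right, this step is a four-electron ring opening of a 1-azetine.

B: Where do the structures come from?

A: The saddle point and the minima on both sides were optimised at B3LYP-D3(BJ)/def2-SVP. Every other level is a single point on those geometries.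

B: Then three questions are open. How high is the barrier where the geometry was found? What does each other level give for the same saddle point? And how far does each of those levels stand from the first one?

A: Unless something else is named, an energy here is an electronic energy at B3LYP-D3(BJ)/def2-SVP in the gas phase, and a barrier is counted from the reactant at its lowest located minimum. The step faces a barrier in electronic energy above the reactant at its lowest located minimum at B3LYP-D3(BJ)/def2-SVP in the gas phase that comes to 34.3 kcal/mol.

B: Same functional, other basis sets?

A: The calculation has a barrier in electronic energy above the reactant at its lowest located minimum at B3LYP-D3(BJ)/6-31G(d)//B3LYP-D3(BJ)/def2-SVP in the gas phase that comes to 34.5 kcal/mol. Next comes a barrier in electronic energy above the reactant at its lowest located minimum at B3LYP-D3(BJ)/def2-TZVP//B3LYP-D3(BJ)/def2-SVP in the gas phase that comes to 32.8 kcal/mol.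

B: And the levels with other functionals?

A: One of them gives a barrier in electronic energy above the reactant at its lowest located minimum at M06-2X/def2-TZVP//B3LYP-D3(BJ)/def2-SVP in the gas phase that comes to 38.0 kcal/mol. Beside it stands a barrier in electronic energy above the reactant at its lowest located minimum at ωB97M-V/def2-TZVP//B3LYP-D3(BJ)/def2-SVP in the gas phase that comes to 38.7 kcal/mol.

B: Now the reaction energies, in the same order.

A: The step has a -8.5 kcal/mol reaction energy in electronic energy between the separate, relaxed molecules of the two sides at B3LYP-D3(BJ)/def2-SVP in the gas phase. Next come a -7.3 kcal/mol reaction energy in electronic energy between the separate, relaxed molecules of the two sides at B3LYP-D3(BJ)/6-31G(d)//B3LYP-D3(BJ)/def2-SVP in the gas phase and a -9.1 kcal/mol reaction energy in electronic energy between the separate, relaxed molecules of the two sides at B3LYP-D3(BJ)/def2-TZVP//B3LYP-D3(BJ)/def2-SVP in the gas phase. The remaining two are a -3.1 kcal/mol reaction energy in electronic energy between the separate, relaxed molecules of the two sides at M06-2X/def2-TZVP//B3LYP-D3(BJ)/def2-SVP in the gas phase and a -0.6 kcal/mol reaction energy in electronic energy between the separate, relaxed molecules of the two sides at ωB97M-V/def2-TZVP//B3LYP-D3(BJ)/def2-SVP in the gas phase.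

B: Back to the barrier. How far does each level stand from the geometry's own, taking the basis sets in turn?

A: Set against B3LYP-D3(BJ)/def2-SVP, B3LYP-D3(BJ)/6-31G(d)//B3LYP-D3(BJ)/def2-SVP moves the barrier, counted from the reactant at its lowest located minimum, by 0.2 kcal/mol, which counts as about the same, both in electronic energy in the gas phase. Set against B3LYP-D3(BJ)/def2-SVP, B3LYP-D3(BJ)/def2-TZVP//B3LYP-D3(BJ)/def2-SVP lowers the barrier, counted from the reactant at its lowest located minimum, by 1.5 kcal/mol, both in electronic energy in the gas phase.

B: And the two remaining levels?

A: Set against B3LYP-D3(BJ)/def2-SVP, M06-2X/def2-TZVP//B3LYP-D3(BJ)/def2-SVP raises the barrier, counted from the reactant at its lowest located minimum, by 3.8 kcal/mol, both in electronic energy in the gas phase. Set against B3LYP-D3(BJ)/def2-SVP, ωB97M-V/def2-TZVP//B3LYP-D3(BJ)/def2-SVP raises the barrier, counted from the reactant at its lowest located minimum, by 4.4 kcal/mol, both in electronic energy in the gas phase.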